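Here is my step, `CO[CH2:5][C:8][Cl:7]>>CO/[CH:5]=[CH:8]/[Cl:7]`: how high is its barrier, and is that one number or several?

Let us begin with what the drawing gives you, atom by atom. On the left, C8 carries the chlorine Cl7 and is joined to C5, and those two bonds are all it has. It bears no hydrogen: this is a carbene carbon. Next to it stands C5, a methylene carbon with four neighbours: C8, the oxygen of the methoxy group, H5 and one further hydrogen. Now look at the right side. The methoxy group is still on C5, the chlorine is still on C8, and the two carbons are joined by a double bond, with the methoxy group and Cl7 drawn on opposite sides of it. Count the atoms and you find the same set on both sides, so the two structures are isomers. What differs is the place of one hydrogen. H5 sits on C5 in the carbene and on C8 in the alkene. C5 and C8 are directly bonded: this hydrogen passes between neighbouring atoms. Each carbon ends with three neighbours: C5 has the oxygen, C8 and its remaining hydrogen, and C8 has C5, Cl7 and the former H5. In bond terms, the H5-C5 bond breaks, the H5-C8 bond forms, and C5-C8 rises to a double bond. The methyl group and the oxygen take no part in these changes as drawn. Your question about the height of this step comes next.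

No structure was relaxed in a solvent: each number there rests on single points at the gas-phase geometries and is set against the gas phase; energies are electronic, at B3LYP-D3(BJ)/def2-SVP, the barrier counted from the minimum at the reactant end of the path; 0.5 kcal/mol or less counts as about the same.

The calculation finds a barrier of 4.1 kcal/mol in the gas phase.

In acetonitrile the conductor-like model lowers the barrier by 0.2 kcal/mol and SMD lowers it by 1.0 kcal/mol: the first counts as about the same as in the gas phase.

In toluene the conductor-like model lowers the barrier by 0.1 kcal/mol and SMD lowers it by 0.7 kcal/mol: the first counts as about the same as in the gas phase.

Between the two solvents in the conductor-like model the barrier differs by 0.1 kcal/mol, which counts as about the same.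

The charges are IAO charges.

The named atoms as drawn are C5, C8, H5 and Cl7: at them the H5-C5 bond breaks, the H5-C8 bond forms and C5-C8 rises to a double bond, while Cl7 is drawn with a single bond to C8 on both sides.

The named atoms bear 0.13 e more charge, whatever its sign, at the transition state than at the reactant end of the path.

In every 100 steps computed alike whose named atoms bear over 0.10 e more charge, signs aside, at the transition state, acetonitrile in the conductor-like model lowers the barrier in 62, raises it in 17 and leaves it about the same in 21: this step belongs to the 21 with about the same barrier; in SMD acetonitrile lowers this step's barrier.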